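Notes on this step, for later. The forecaster could see the two structures, the list of bonds that change, the level and the medium, and it could see no number from the calculation: no energy, no length, no bond order, no charge. So start from the drawings. Partner A is `[CH2:4]=[S+:3][O-:7]`, which bears S3, C4 and O7, and partner B is `[CH:5]#[C:6]C(C)=O`, which bears C5 and C6. In the drawn product C4 is bonded to C6 and O7 to C5, which closes a five-membered ring running C4, S3, O7, C5, C6. The acetyl group stays on C6. C4-S3 drops to a single bond, and the triple bond between C5 and C6 becomes the double bond of the ring.

The forecaster reasoned that both new bonds would form in a single step. It thought that C4 would act as the nucleophilic end of partner A, and that the acetyl group would make C5 the electrophilic site of partner B. The forecaster argued that pairing C4 with C6 would be an imperfect electronic match, so the barrier should sit above that of the best-matched pairing. It judged that the reactivity of both partners should still keep the step accessible. The forecaster expected carbon-carbon bonding to develop more strongly than the oxygen-carbon contact, so C4-C6 should be shorter than O7-C5 at the saddle point. It concluded that neither bond should be close to complete, and that the transition state should lie roughly midway along the path.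

Now the computed structure. The path has a single stage, and the saddle point carries a single imaginary frequency of 466i cm-1. The optimised geometry places C4-C6 at 2.30 Å at the transition state. The forecast of 2.20 Å for C4-C6 was 0.10 Å too short, which counts as a hit. The oxygen side of the ring sits at O7-C5 at 2.01 Å. The forecast of 2.30 Å for O7-C5 was 0.29 Å too long. For scale, the path ends with C4-C6 at 1.51 Å at the product end of the path and O7-C5 at 1.33 Å. In the imaginary mode, C4-C6 makes up 54% of the stretching of the two forming bonds in the imaginary mode, and O7-C5 makes up 46% of the stretching of the two forming bonds in the imaginary mode.

Next, the bonding. Charges are IAO charges and bond orders are Wiberg bond orders in the IAO basis, at B3LYP-D3(BJ)/def2-SVP. On that scheme the saddle point shows a C4-C6 bond order of 0.29 at the transition state and an O7-C5 bond order of 0.37. The guess that C4-C6 would be shorter and more strongly bonded than O7-C5 at the saddle point does not hold. The other three bonds on the list stand at a C4-S3 bond order of 1.44, a C6-C5 bond order of 2.42 and an S3-O7 bond order of 1.14. Bond by bond, C4-C6 has covered 29% of the way to its product bond order, and O7-C5 has covered 31% of the way to its product bond order. O7-C5 and C4-C6 are about equally far along at the transition state, and the two forming bonds have made 30% of their change in bond order on average at the transition state. As for where the saddle point lies along the path, the blind forecast that the transition state would be central does not hold: the saddle point is early.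

Between the partners at that geometry, partner A has given up 0.04 e of charge at the transition state, and partner B has taken up 0.04 e of charge at the transition state. Looking across the frontier orbitals of the separate partners, the gap from the HOMO of partner B to the LUMO of partner A at B3LYP-D3(BJ)/def2-SVP, 5.1 eV, is smaller than the gap from the HOMO of partner A to the LUMO of partner B at B3LYP-D3(BJ)/def2-SVP, 5.5 eV.

That leaves the energies, and one convention goes down here. Unless something else is named, an energy here is an electronic energy at ωB97M-V/def2-TZVP on geometries from B3LYP-D3(BJ)/def2-SVP in the gas phase, and a barrier is counted from the separated molecules. Over the whole step the calculation reports a reaction energy in electronic energy between the separate, relaxed molecules of the two sides at ωB97M-V/def2-TZVP//B3LYP-D3(BJ)/def2-SVP in the gas phase that comes to -59.6 kcal/mol. For the climb, begin with the cost of bending each partner into its saddle-point shape, set against the attraction between the bent partners. The 10.7 kcal/mol of electronic energy to distort partner A, the 8.1 kcal/mol of electronic energy to distort partner B and the electronic interaction energy of -10.9 kcal/mol between them add up to the barrier of 7.9 kcal/mol in electronic energy above the separated molecules at B3LYP-D3(BJ)/def2-SVP in the gas phase. The same geometries went through five methods. With the saddle point and the minima on both sides kept as optimised at B3LYP-D3(BJ)/def2-SVP, the barrier in electronic energy above the separated molecules in the gas phase comes to 7.9 kcal/mol at B3LYP-D3(BJ)/def2-SVP, 7.9 kcal/mol at B3LYP-D3(BJ)/6-31G(d), 17.7 kcal/mol at M06-2X/def2-TZVP, 14.9 kcal/mol at ωB97X-D/6-311+G(d,p) and 18.0 kcal/mol at ωB97M-V/def2-TZVP. The blind forecast of 14.0 kcal/mol for the barrier in electronic energy above the separated molecules at ωB97M-V/def2-TZVP//B3LYP-D3(BJ)/def2-SVP in the gas phase was 4.0 kcal/mol too low.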